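The forecaster saw only the structures, the bonds that change, the level, the medium and what was asked, and it saw no number of the calculation. The step as drawn is `CC[B:9](CC)[C@@H:2]1[CH:1]=[CH:6][C:4](C)=[CH:5]1>>CC[B:9](CC)[C@H:1]1[CH:2]=[CH:5][C:4](C)=[CH:6]1`. The molecule is built on a five-membered carbon ring. On the left, C2 carries a hydrogen and the diethylboryl group, C4 carries a methyl group, and the ring double bonds lie between C1 and C6 and between C4 and C5. On the right, boron stands on C1, and the ring double bonds lie between C2 and C5 and between C4 and C6. So B9-C2 breaks and B9-C1 forms in the same step. C1-C6 and C4-C5 drop to single bonds, while C2-C5 and C6-C4 rise to double bonds. The step drawn here, read from left to right, is a [1,5]-sigmatropic shift of a boryl group around a cyclopentadiene ring. The two sides of this step are mirror images of one molecule, which a drawing without stereo marks does not show: the step is degenerate.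

From these drawings alone, the forecaster pictured a bridged transition state. Boron would sit above the midpoint between C1 and C2 and would share one electron pair with both carbons. The empty p orbital on boron should take up electron density from the diene, and that should keep the barrier low. The methyl group on C4 should stabilise both ends of the step equally. The forecaster argued that a swap of equivalent bonds would put the transition state at the centre of the path. It expected B9-C1 and B9-C2 to be practically equal there, each stretched beyond a normal single bond.

Now to the calculation, and to the two boron contacts. The bond that has to go starts out as B9-C2 at 1.61 Å at the reactant end of the path. Along the path it reaches B9-C2 at 1.78 Å at the transition state. The forecast of 1.90 Å for B9-C2 is 0.12 Å longer than the calculated value and counts as a hit. Over on C1 the new contact comes in at B9-C1 at 1.78 Å. The forecast of 1.90 Å for B9-C1 is 0.12 Å longer than the calculated value and counts as a hit. The path closes on B9-C1 at 1.61 Å at the product end of the path.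

Now the bonds themselves. By bond order is meant the Wiberg bond order in the IAO basis, by charge the IAO charge, at B3LYP-D3(BJ)/def2-SVP. The two boron contacts carry a B9-C1 bond order of 0.53 at the transition state and a B9-C2 bond order of 0.54. The ring bonds show a C2-C5 bond order of 1.28 and a C1-C6 bond order of 1.29. The other two ring bonds stand at a C6-C4 bond order of 1.41 and a C4-C5 bond order of 1.42.

Charges on the two ring carbons that trade the boron come next. C2 goes with a charge of -0.23 e on C2 at the reactant end of the path and a charge of -0.19 e on C2 at the transition state. C1 goes with a charge of -0.14 e on C1 at the reactant end of the path and a charge of -0.19 e on C1 at the transition state.

How far along the path does the top of the climb stand? B9-C1 has covered 54% of the way to its product bond order, and B9-C2 has covered 45% of the way to its product bond order. The two forming and breaking bonds have made 50% of their change in bond order on average, with a synchronicity of 0.91 at the transition state. The blind forecast that the transition state would be central holds: this is a central transition state.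

That leaves the height of the climb. Unless the sentence names something else, read every energy as electronic energy at ωB97M-V/def2-TZVP on geometries from B3LYP-D3(BJ)/def2-SVP in the gas phase and every barrier as measured from the minimum at the reactant end of the path. The calculation gives a 3.7 kcal/mol barrier at ωB97M-V/def2-TZVP//B3LYP-D3(BJ)/def2-SVP in the gas phase, in electronic energy, above the minimum at the reactant end of the path. The blind forecast of 13.0 kcal/mol for the barrier in electronic energy above the minimum at the reactant end of the path at ωB97M-V/def2-TZVP//B3LYP-D3(BJ)/def2-SVP in the gas phase lies 9.3 kcal/mol over the calculated value.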